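Which bonds have to be made and broken in `C1CC1/[CH:5]=[CH:3]/[CH:6]=[CH2:7].O=C[C:1](F)=[CH2:8]>>O=C[C@@:1]1(F)[C@@H:5](C2CC2)[CH:3]=[CH:6][CH2:7][CH2:8]1`? C7-C8 forms and C5-C1 forms. No two bonded atoms come apart. C3-C5 drops to a single bond, C7-C6 drops to a single bond, and C8-C1 drops to a single bond. C6-C3 rises to a double bond. As drawn, from left to right, this step is a Diels-Alder reaction.

I check the product. C1, C5, C3, C6, C7 and C8 make a six-membered ring. C1 carries the fluorine and the formyl group. C5 carries the cyclopropyl ring. That settles the connectivity, and I move on.

Now the saddle point. This one is endo, with the formyl carbonyl s-cis to the C8-C1 double bond, and its reacting atoms form a ring of six atoms. The saddle point and the minima on both sides were optimised at B3LYP-D3(BJ)/def2-SVP, in gas phase. Every other level here is a single point on those structures.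

So I have three questions. How high is the barrier at the level of the optimisation? What does each other level give? How large is each shift?

What follows is electronic energy at B3LYP-D3(BJ)/def2-SVP in the gas phase, with each barrier counted from the separated molecules, wherever nothing else is named. I begin at home, where the calculation gives a barrier that comes to 6.7 kcal/mol above the separated molecules, in electronic energy at B3LYP-D3(BJ)/def2-SVP in the gas phase. For the whole step I note a reaction energy that comes to -43.7 kcal/mol between the separate, relaxed molecules of the two sides, in electronic energy at B3LYP-D3(BJ)/def2-SVP in the gas phase.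

Now I take the two levels that share a basis set, and I start with B3LYP/6-31G(d). For the saddle point I write down a barrier that comes to 15.9 kcal/mol above the separated molecules, in electronic energy at B3LYP/6-31G(d)//B3LYP-D3(BJ)/def2-SVP in the gas phase. For the step I write down a reaction energy that comes to -33.6 kcal/mol between the separate, relaxed molecules of the two sides, in electronic energy at B3LYP/6-31G(d)//B3LYP-D3(BJ)/def2-SVP in the gas phase. Set against B3LYP-D3(BJ)/def2-SVP, B3LYP/6-31G(d)//B3LYP-D3(BJ)/def2-SVP raises the barrier, counted from the separated molecules, by 9.2 kcal/mol; both barriers are in electronic energy in the gas phase.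

I keep the basis set and change the functional. The same structures now carry a barrier that comes to 10.2 kcal/mol above the separated molecules, in electronic energy at M06-2X/6-31G(d)//B3LYP-D3(BJ)/def2-SVP in the gas phase. The two sides of the step are separated by a reaction energy that comes to -50.2 kcal/mol between the separate, relaxed molecules of the two sides, in electronic energy at M06-2X/6-31G(d)//B3LYP-D3(BJ)/def2-SVP in the gas phase. Set against B3LYP-D3(BJ)/def2-SVP, M06-2X/6-31G(d)//B3LYP-D3(BJ)/def2-SVP raises the barrier, counted from the separated molecules, by 3.5 kcal/mol; both barriers are in electronic energy in the gas phase.

One level remains, and it has its own functional and its own basis set. Its single points give a barrier that comes to 15.2 kcal/mol above the separated molecules, in electronic energy at ωB97X-D/def2-TZVP//B3LYP-D3(BJ)/def2-SVP in the gas phase. Across the step I find a reaction energy that comes to -43.8 kcal/mol between the separate, relaxed molecules of the two sides, in electronic energy at ωB97X-D/def2-TZVP//B3LYP-D3(BJ)/def2-SVP in the gas phase. I close with the shift: set against B3LYP-D3(BJ)/def2-SVP, ωB97X-D/def2-TZVP//B3LYP-D3(BJ)/def2-SVP raises the barrier, counted from the separated molecules, by 8.5 kcal/mol; both barriers are in electronic energy in the gas phase.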